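Two starting structures, the alkyne `[CH:5]#[C:3]C` and the sulfenic acid `[OH:8][S:4]C1CCC1`, can join in two ways, and the ways differ in which alkyne carbon takes the sulfur. The triple bond joins C3, which carries the methyl group, to C5, which carries a hydrogen. In the acid, the sulfur S4 stands between the four-membered carbon ring and O8, and H8 is bonded to O8.

One path is drawn as `C[C:3]#[CH:5].C1CC([S:4][OH:8])C1>>C/[CH:3]=[CH:5]/[S@@:4](C1CCC1)=[O:8]`. S4 bonds to C5 and H8 moves from O8 to C3: C5-S4 forms, C3-H8 forms and O8-H8 breaks. The other path is drawn as `C[C:3]#[CH:5].C1CC([S:4][OH:8])C1>>C[C:3](=[CH2:5])[S@:4](C1CCC1)=[O:8]`. The two alkyne carbons exchange their roles: C3-S4 forms, C5-H8 forms and O8-H8 breaks. In each path these three changes belong to the same step.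

The products read differently. In `C/[CH:3]=[CH:5]/[S@:4](=[O:8])C1CCC1` the sulfur stands on C5 and the methyl group on C3, the two drawn trans across the alkene. In `[CH2:5]=[C:3](C)[S@@:4](=[O:8])C1CCC1` the sulfur and the methyl group share C3, beside a methylene end. In both reactions the bond between C3 and C5 is drawn triple on the left and double on the right. In both products S4 keeps the ring carbon and O8, its bond to O8 is drawn double, and it gains a bond to an alkene carbon. The ring itself stays as drawn throughout.

The fork leaves several matters open. How far have the changing bonds come at each transition state? What barrier does each path show? Does the choice of carbon appear in the barrier, in the reaction energy, or in the geometry of the transition state?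

For how far a bond has changed, the bond orders are of Wiberg's kind, in the IAO basis, at B3LYP-D3(BJ)/def2-SVP. Start with the path that joins S4 to C5. The optimised structure has 1.47 Å for C3-H8 and 2.35 Å for C5-S4 and 1.15 Å for O8-H8 at the transition state of the sulfur at less substituted carbon path. Of the two bonds that share H8, which has come further? O8-H8 and C3-H8 are about equally far along at the transition state of the sulfur at less substituted carbon path.

The path that joins S4 to C3 comes to 1.45 Å for C5-H8 and 2.39 Å for C3-S4 and 1.16 Å for O8-H8 at the transition state of the sulfur at more substituted carbon path. Does H8 stand any differently between O8 and C5 on this path? At the transition state of the sulfur at more substituted carbon path, O8-H8 and C5-H8 are about equally far along.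

Energies come next: here the level is ωB97M-V/def2-TZVP//B3LYP-D3(BJ)/def2-SVP in the gas phase, energies are told in electronic energy and a barrier is measured from the separated molecules, save where something else is named. Both paths start from the same two molecules. Set side by side, from the sulfur at more substituted carbon path to the sulfur at less substituted carbon path the barrier in electronic energy above the separated molecules at ωB97M-V/def2-TZVP//B3LYP-D3(BJ)/def2-SVP in the gas phase goes up by 3.4 kcal/mol, from 13.6 kcal/mol to 17.0 kcal/mol. On these barriers, the sulfur at more substituted carbon path is favoured over the sulfur at less substituted carbon path, of the paths computed.

What of the two products, each with its new alkene? The reaction energy in electronic energy between the separate, relaxed molecules of the two sides at ωB97M-V/def2-TZVP//B3LYP-D3(BJ)/def2-SVP in the gas phase on the sulfur at more substituted carbon path, -30.9 kcal/mol, and that on the sulfur at less substituted carbon path, -30.4 kcal/mol, are about the same.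

And the two transition states? The transition state is early in both paths, and the two paths are about the same in the O8-H8 distance, the mean share of their change in bond order that the three forming and breaking bonds have made and the synchronicity, all at the transition state. What differs between the two structures is the carbon that each new bond reaches. The new bond to sulfur stands as C5-S4 at 2.35 Å at the transition state of the sulfur at less substituted carbon path, and as C3-S4 at 2.39 Å at the transition state of the sulfur at more substituted carbon path. The new bond to hydrogen stands as C3-H8 at 1.47 Å at the transition state of the sulfur at less substituted carbon path, and as C5-H8 at 1.45 Å at the transition state of the sulfur at more substituted carbon path.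

The optimised geometries come with barriers of their own, and the barrier in electronic energy above the separated molecules at B3LYP-D3(BJ)/def2-SVP in the gas phase on the sulfur at more substituted carbon path, 7.6 kcal/mol, is lower than that on the sulfur at less substituted carbon path, 11.2 kcal/mol.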